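`N=[C:3]=[CH2:2].[H]/N=C(/C)[CH2:8][CH3:7]`

Start with the ring of six reacting atoms at the saddle point: C2, C3, H8, C8, C7 and H7, in that order round the ring. The reaction that passes through it is `N=[C:3]=[CH2:2].[H]/N=C(/C)[CH2:8][CH3:7]>>[H]/N=[CH:3]/[CH3:2].[H]/N=C(/C)[CH:8]=[CH2:7]`. Sorted by what happens to the bonds, this step stands with steps that start from two molecules, from a public data set, recomputed at one level, in which likewise two carbon-hydrogen bonds form, two carbon-hydrogen bonds break, a carbon-carbon single bond becomes a double bond and a carbon-carbon double bond becomes a single bond. For the class it counts which bonds change and which of them share an atom, nothing else in the molecules; no member has more than 10 non-hydrogen atoms.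

What are the two molecules? One is a ketenimine: C2 is a methylene end, double-bonded to C3, and C3 also carries a double bond to a nitrogen that bears one hydrogen. Its partner is an imine. The imine carbon bears a nitrogen with one hydrogen, a methyl group and C8. C8 bears H8 and one further hydrogen and is joined to C7, the end of an ethyl group, which bears H7 and two further hydrogens.

Which bonds change? C7-H7 breaks and C2-H7 forms. C8-H8 breaks and C3-H8 forms. C8-C7 rises to a double bond, and C2-C3 drops to a single bond.

What is new in the products? The ketenimine has become an imine of two carbons, with a methyl group at C2 and a hydrogen at C3. The other imine now carries a vinyl group, made of C8 and C7, on its imine carbon.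

Measured from the separated molecules, the two barriers share one level, B3LYP-D3(BJ)/def2-SVP, which also gave geometries and harmonic frequencies; each gas counts as ideal, 1 atm, 298.15 K; in this class two molecules meet at the saddle point. The Gibbs free energy of activation is the electronic barrier plus the changes in zero-point energy and thermal enthalpy, plus the entropy term, which is minus the temperature times the change in entropy. This step's barrier goes from 46.9 kcal/mol in electronic energy to 55.7 kcal/mol in free energy: by +8.8 kcal/mol. Two molecules become one unit at the saddle point, so free motion turns into vibration: the entropy term alone comes to +12.6 kcal/mol. Over 74 counted steps of the class: a median correction of +8.1 kcal/mol, +7.2 kcal/mol to +9.0 kcal/mol for four in five; this step's correction lies inside that range. An estimate for a further step of the class: its electronic barrier and 8.1 kcal/mol on top, give or take 0.9 kcal/mol; at least four counted steps in five bear that out. For this step the sum is 55.0 kcal/mol, the computed barrier 55.7 kcal/mol: a gap of 0.7 kcal/mol, inside the margin. B3LYP-D3(BJ)/def2-SVP puts this step's electronic barrier too low: on the same geometries ωB97M-V/def2-TZVP gives 57.4 kcal/mol.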